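`Clc1cccc([C@H:3]([CH:8]=[CH2:9])[S:2][C:6]#[N:5])c1`

Six atoms make the ring I follow: C3, S2, C6, N5, C9 and C8. I split it into two arms of three atoms. S2, C6 and N5 make one arm. C3, C8 and C9 make the other. Now the step as drawn: `Clc1cccc([C@H:3]([CH:8]=[CH2:9])[S:2][C:6]#[N:5])c1>>Clc1cccc(/[CH:3]=[CH:8]/[CH2:9][N:5]=[C:6]=[S:2])c1`

The step drawn here, read from left to right, is a [3,3]-sigmatropic rearrangement of an allylic cyanate or thiocyanate to an isocyanate or isothiocyanate.

I read the left side. C3 carries the aryl ring with its chlorine, a vinyl group and S2. S2 is joined to C6, and C6 is triply bonded to N5. S2-C3 joins the two arms on this side. I read the right side. N5 is joined to C9, a methylene end. C6 stands between N5 and S2, with a double bond to each. C3 is double bonded to C8 and still carries the aryl ring. The chlorine and the aryl ring stay as drawn on both sides.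

I commit to the bookkeeping. N5-C9 forms. S2-C3 breaks. C6-S2 rises to a double bond. C3-C8 rises to a double bond. C8-C9 drops to a single bond. N5-C6 goes from triple to double.

I fix two conventions before any number. What follows is electronic energy at B3LYP-D3(BJ)/def2-SVP in the gas phase wherever nothing else is named, with each barrier counted from the minimum at the reactant end of the path. The charges are IAO charges and the bond orders are of Wiberg's kind, in the IAO basis.

I watch two distances now, N5-C9 and S2-C3. Once 24% of the stretch of the path in which the bonds change lies behind, the electronic energy at B3LYP-D3(BJ)/def2-SVP in the gas phase has come to 9.4 kcal/mol above the minimum at the reactant end of the path; N5-C9 measures 2.66 Å (bond order 0.07), S2-C3 measures 2.34 Å (0.55).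

Where does the transition state lie? 50% of the stretch of the path in which the bonds change lies before the transition state. How far have the bond changes come there? Judged by how far the bond changes have come at the transition state, 47% on average (under 40% early, over 60% late), the transition state is central; the per cent of the stretch says where it lies on the way, which is another measure.

How high is the barrier? The calculation gives a 12.3 kcal/mol barrier above the minimum at the reactant end of the path, in electronic energy at B3LYP-D3(BJ)/def2-SVP in the gas phase. Beside it stands a 22.7 kcal/mol barrier above the minimum at the reactant end of the path, in electronic energy at ωB97M-V/def2-TZVP//B3LYP-D3(BJ)/def2-SVP in the gas phase.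

Do S2-C3 and N5-C9 change together or one after the other? Along the path N5-C9 lags behind S2-C3. I pin that down bond by bond. S2-C3 is half changed at 34% of the stretch of the path in which the bonds change, and N5-C9 is half changed at 64% of that stretch. I note the shape of the path. The path has a single stage.

Now I return to N5-C9 and S2-C3. Once 74% of the stretch of the path in which the bonds change lies behind, the electronic energy at B3LYP-D3(BJ)/def2-SVP in the gas phase has come to 4.6 kcal/mol above the minimum at the reactant end of the path; N5-C9 measures 1.74 Å (bond order 0.70), S2-C3 measures 2.86 Å (0.08). The path goes on beyond the point at 74% of that stretch: the energy there is still 20.8 kcal/mol above the minimum at the product end of the path. The step comes out at a -16.2 kcal/mol reaction energy between the minima at the two ends of the path, in electronic energy at B3LYP-D3(BJ)/def2-SVP in the gas phase. B3LYP-D3(BJ)/def2-SVP puts this step's reaction energy too low: on the same geometries ωB97M-V/def2-TZVP gives -7.1 kcal/mol.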